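`C1COC(/[CH:6]=[CH:5]/[CH2:3][O:7][CH:1]=[CH2:9])O1`

The bonds of this step change in a ring of six atoms, C9, C1, O7, C3, C5 and C6, which has a boat shape at the transition state. The whole reaction is `C1COC(/[CH:6]=[CH:5]/[CH2:3][O:7][CH:1]=[CH2:9])O1>>C1COC([C@@H:6]([CH2:9][CH:1]=[O:7])[CH:5]=[CH2:3])O1`. The reactant, `[CH2:9]=[CH:1][O:7][CH2:3]/[CH:5]=[CH:6]/C1OCCO1`, is an open-chain ether. O7 carries two groups. On one side stands a vinyl group, whose C1 bears one hydrogen and whose methylene end C9 bears two. On the other side stands the methylene carbon C3, which is joined to C5. C5 and C6 share a double bond, drawn trans, and each of the two bears one hydrogen. C6 also carries the one substituent of the molecule, a five-membered ring of three carbons and two oxygens. This ring is attached through its acetal carbon, the carbon between the two ring oxygens. That carbon stands next to C6, outside the ring of reacting atoms. In the reaction, C9-C6 forms, joining the methylene end of the vinyl group to the alkene carbon that bears the acetal ring, and O7-C3 breaks. In the same step, C1-O7 rises to a double bond and C3-C5 rises to a double bond, while C9-C1 drops to a single bond and C5-C6 drops to a single bond. The product, `[CH2:3]=[CH:5][C@H:6]([CH2:9][CH:1]=[O:7])C1OCCO1`, is an aldehyde. C1 is its carbonyl carbon, still with its hydrogen, and O7 is its carbonyl oxygen. C9 is now a methylene link between C1 and C6. C5 and C3 make up a new vinyl group on C6, with C3 as its methylene end. The acetal ring is unchanged and stays on C6, which also keeps one hydrogen. With four different groups, C6 is a stereocentre, drawn with one configuration.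

This reaction's class has a card, which rests on 54 reactions of our own computing; each is, as drawn, a Claisen-type [3,3]-sigmatropic rearrangement of an allyl vinyl or allyl aryl ether, sulfide or amine, and has a path that joins its two ends; all of them are computed here along the path that passes through a boat-shaped saddle point, start from a 6-substituted allyl vinyl ether, and vary in the (E) group on the end carbon of the allyl part. Energies are electronic energies at ωB97M-V/def2-TZVP//B3LYP-D3(BJ)/def2-SVP in the gas phase; a barrier counts from the minimum at the reactant end of the path. The card's median barrier is 37.1 kcal/mol, and eight of ten of its barriers lie between 35.6 kcal/mol and 38.0 kcal/mol. How far such an estimate carries, the members show: left out in turn and given the median of the others, they are missed by 0.7 kcal/mol on the mean; for 93% of them the estimate lies within two kcal/mol. Left out in its turn, this reaction is given 37.1 kcal/mol. Calculated, the barrier is 37.6 kcal/mol. That lies inside the span of the card's middle eight tenths. The estimate missed by 0.5 kcal/mol, too low; that is about as large as the card's mean error of 0.7 kcal/mol. At the saddle point, for C9-C6 the card's middle eight tenths run from 2.40 Å to 2.48 Å, the card's estimate is 2.45 Å, the calculated length 2.41 Å; for O7-C3 the card's middle eight tenths run from 1.98 Å to 2.08 Å, the card's estimate is 2.03 Å, the calculated length 1.97 Å. Judged by how far the bond changes have come, the transition state is central.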